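The bonds to be made and broken carry their labels in the reaction as drawn: `[H]/N=[CH:3]\[CH:6]=[CH:2]/[O:9]O>>[CH:2]#[CH:6].[H]/N=[CH:3]\[O:9]O`. A class here gathers steps in which the same bonds change; in this step a carbon-oxygen bond forms, a carbon-carbon bond breaks, a carbon-oxygen bond breaks and a carbon-carbon double bond becomes a triple bond; its fellow members are steps that start from one molecule, from a public data set, recomputed here. The sorting looks at the changing bonds and at which of them share an atom, at nothing beyond in the molecule; the members hold up to 10 non-hydrogen atoms.

The reactant is an open chain of six non-hydrogen atoms: a nitrogen, C3, C6, C2, O9 and a terminal oxygen. The nitrogen carries one hydrogen and is double-bonded to C3, which bears one hydrogen. C3 is singly bonded to C6, and C6 is double-bonded to C2; each of these two carbons bears one hydrogen. C2 is singly bonded to O9, and O9 is singly bonded to the terminal oxygen, which carries a hydrogen, so the chain ends in a hydroperoxide group. C3-O9 is the new bond, tying the imine carbon to the inner oxygen of that group. C3-C6 and C2-O9 break in the same step, and one molecule becomes two. At the saddle point C3, C6, C2 and O9 form a ring of four atoms. C2 and C6 leave as ethyne, each still bearing its hydrogen, with a triple bond C2-C6 in place of the double bond drawn in the reactant. In the other product C3 bears O9 in place of C6.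

The two barriers told here count from the minimum at the reactant end of the path; in this class one molecule passes through the saddle point; all at B3LYP-D3(BJ)/def2-SVP in the gas phase, the geometries and harmonic frequencies too. Vibrations keep half a quantum each even at absolute zero: the zero-point energy; its change on the way to the saddle point goes into the barrier. In electronic energy the barrier is 92.0 kcal/mol, with zero-point energy 88.1 kcal/mol: this step's correction comes to -3.9 kcal/mol. 78 of this class's steps give a median correction of -3.4 kcal/mol; their middle four fifths span -4.2 kcal/mol to -2.4 kcal/mol; the step told here lies inside that range. An estimate for a further step of the class: its electronic barrier with 3.4 kcal/mol taken off, give or take 1.0 kcal/mol; at least four counted steps in five bear that out. Tried on this step: 92.0 kcal/mol with 3.4 kcal/mol taken off comes to 88.6 kcal/mol; the calculation gives 88.1 kcal/mol: 0.5 kcal/mol off, inside the margin.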